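`C[C@@H](C1CC1)[CH:8]=[O+:5][BH-:7](C)C`

Bonds to keep track of in this step: H7-C8 forms and B7-H7 breaks. Drawn out with labels, the whole step is `C[C@@H](C1CC1)[CH:8]=[O+:5][BH-:7](C)C>>C[C@@H](C1CC1)[CH2:8][O:5][B:7](C)C`.

The step drawn here, read from left to right, is a hydride shift from boron to carbon in the Lewis adduct of a borane and a carbonyl compound.

Reading the left side atom by atom: B7 holds two methyl groups, H7 and O5, and carries the formal minus charge. O5 carries the formal plus charge and is double-bonded to C8. C8 has one hydrogen of its own and one carbon neighbour, the stereocentre. That stereocentre holds a methyl group and a cyclopropyl ring, and it is drawn with the same substituents and the same stereo mark on both sides.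

Now the right side: B7 has its two methyl groups and O5, and neither formal charge remains. C8 holds two hydrogens, its own one and the former H7, and C8-O5 drops to a single bond. B7-O5 is drawn single on both sides. The carbon skeleton is the same on both sides, and both methyl groups stay on boron. C8 and B7 are joined only through O5 at either end, so H7 passes between two atoms that are neighbours of one and the same oxygen.

Energies and the place of the transition state have to come from the calculation. Conventions for everything below: the level is B3LYP-D3(BJ)/def2-SVP in the gas phase and the energies are given in electronic energy, unless something else is named; a barrier is counted from the minimum at the reactant end of the path. Bond orders are Wiberg bond orders in the IAO basis.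

H7 starts on B7 and has to arrive on C8. Where does the transition state lie on the way?

The transition state lies at 19% of the stretch of the path in which the bonds change. The bonds to look at are H7-C8 and B7-H7: 19% into the stretch of the path in which the bonds change, the electronic energy at B3LYP-D3(BJ)/def2-SVP in the gas phase stands at 11.1 kcal/mol above the minimum at the reactant end of the path; H7-C8 is 1.95 Å long (bond order 0.09), B7-H7 is 1.25 Å long (0.80).

How far have the bond changes come at the transition state? Judged by how far the bond changes have come at the transition state, 12% on average (under 40% early, over 60% late), the transition state is early; the per cent of the stretch says where it lies on the way, which is another measure.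

And how high is the barrier? The calculation gives a barrier of 11.1 kcal/mol in electronic energy above the minimum at the reactant end of the path at B3LYP-D3(BJ)/def2-SVP in the gas phase. Beside it goes a barrier of 10.6 kcal/mol in electronic energy above the minimum at the reactant end of the path at ωB97M-V/def2-TZVP//B3LYP-D3(BJ)/def2-SVP in the gas phase. The path runs in one stage.

Back to H7-C8 and B7-H7 for one more point on the path: 52% into the stretch of the path in which the bonds change, the electronic energy at B3LYP-D3(BJ)/def2-SVP in the gas phase stands at 0.9 kcal/mol above the minimum at the reactant end of the path; H7-C8 is 1.40 Å long (bond order 0.47), B7-H7 is 1.40 Å long (0.41).

The point at 52% of that stretch is not the path's end: its energy stands 46.5 kcal/mol above the minimum at the product end of the path. The whole step comes to a reaction energy of -45.6 kcal/mol in electronic energy between the minima at the two ends of the path at B3LYP-D3(BJ)/def2-SVP in the gas phase.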